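`C[C:9]1=[C:8](Cl)[CH2:2][S:5](=O)(=O)[CH2:7]1`

The bonds that have to be made and broken lie among S5, C2, C7, C8 and C9, as labelled in this drawing: `C[C:9]1=[C:8](Cl)[CH2:2][S:5](=O)(=O)[CH2:7]1>>C[C:9]([C:8](Cl)=[CH2:2])=[CH2:7].O=[S:5]=O`. As drawn, from left to right, this step is a cheletropic loss of sulfur dioxide from a 3-sulfolene to a diene. On the left stands a single molecule, `C[C:9]1=[C:8](Cl)[CH2:2][S:5](=O)(=O)[CH2:7]1`, a five-membered ring of four carbons and one sulfur, S5, which bears two doubly bonded oxygens. Its ring double bond joins C8 and C9; C8 carries a chlorine and C9 a methyl group. C2 and C7 are the methylene carbons bonded to S5. On the right stand two molecules: the open-chain diene `[CH2:7]=[C:9](C)[C:8](=[CH2:2])Cl`, and sulfur dioxide, `O=[S:5]=O`, which holds S5 and both its oxygens. C2-S5 breaks, and C7-S5 breaks. No pair of atoms that was apart on the left is joined by a new bond on the right. Between atoms already bonded, C2-C8 rises to a double bond and C9-C7 rises to a double bond, while C8-C9 drops to a single bond. The four-carbon chain of the diene runs C2, C8, C9, C7. A reaction energy here is the product side's energy less the reactant side's, taken between the separate, relaxed molecules of the two sides; throughout this class one molecule becomes two; the geometries, the harmonic frequencies and the energies all come from one level, B3LYP-D3(BJ)/def2-SVP in the gas phase; each species counts as an ideal gas at 1 atm, 298.15 K. This step's reaction energy is 8.5 kcal/mol in electronic energy and -7.3 kcal/mol in free energy: a correction of -15.8 kcal/mol. One molecule ends as two, so vibration has turned into free motion: the entropy term alone comes to -13.4 kcal/mol; zero-point energy and thermal enthalpy make up the other -2.4 kcal/mol of the correction. Over all 8,144 computed steps in which one molecule becomes two, whatever their class, none larger than 24 non-hydrogen atoms, the middle one of the corrections is -15.1 kcal/mol; four in five stay between -17.1 kcal/mol and -13.3 kcal/mol; where no class is known, take 15.1 kcal/mol off the electronic reaction energy and keep a margin of 2.0 kcal/mol. That margin comes from the steps counted, most of which lose a small molecule, and does not hold for every class: many steps that split a molecule take off about 18 kcal/mol. In this one class 493 steps are counted: median correction -16.5 kcal/mol, four fifths of them between -17.4 kcal/mol and -15.9 kcal/mol; this step lies over that range. On a further step of the class the estimate of the reaction energy in free energy is its electronic reaction energy less 16.5 kcal/mol, give or take 0.9 kcal/mol, as far as that range reaches from the median; both margins are on the correction between the two kinds of energy, neither on the level's own error. The coarser rule, worked on this step, gives -6.6 kcal/mol where the calculation has -7.3 kcal/mol: 0.7 kcal/mol apart, inside the coarser rule's margin of 2.0 kcal/mol. By the class's median, 8.5 kcal/mol less 16.5 kcal/mol, the estimate for this step is -8.0 kcal/mol: a gap of 0.7 kcal/mol to the computed -7.3 kcal/mol, inside the class's margin of 0.9 kcal/mol; on this step neither rule is the closer; since the class's margin is the longer side of the class's range, a step beyond the end nearer the median can still lie inside that margin. This step's electronic reaction energy is better taken from ωB97M-V/def2-TZVP, which on the same geometries gives +18.1 kcal/mol. In free energy that makes +2.3 kcal/mol, which is uphill, not downhill.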